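`O/[CH:7]=[CH:3]\[CH3:6].C[C:2]#[CH:5]`

Six atoms form the ring at the saddle point in which every bond of this step changes: C2, C5, H6, C6, C3 and C7. The whole step reads `O/[CH:7]=[CH:3]\[CH3:6].C[C:2]#[CH:5]>>C[C:2](=[CH2:5])[CH:7](O)[CH:3]=[CH2:6]`. The enol `[CH3:6]/[CH:3]=[CH:7]\O` contributes C7, which bears the hydroxyl group, its double-bond partner C3, the methyl carbon C6 and one hydrogen of that methyl group, H6. The alkyne `[CH:5]#[C:2]C` contributes the methyl-bearing carbon C2 and the terminal carbon C5. Reading from the drawn structures, C7-C2 forms and joins the two molecules. C5-H6 forms, and C6-H6 breaks, so the hydrogen passes from the methyl group to the alkyne terminus. C3-C6 rises to a double bond. C7-C3 drops to a single bond. The triple bond C2-C5 is drawn as a double bond in the product `C=CC(O)C(=C)C`, an alcohol with two terminal alkene units.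

How high is the barrier of this step, and by how much does the number move when the energy is taken at another level? For what comes next, the level is B3LYP-D3(BJ)/def2-SVP in the gas phase and the energies are given in electronic energy, unless something else is named; a barrier is counted from the separated molecules. The saddle point and the minima on both sides were optimised at this level, and every other level enters as a single point on those structures.

The shifts come before the barriers. The calculation gives the following for the same basis set: set against B3LYP-D3(BJ)/def2-SVP, B3LYP/def2-SVP//B3LYP-D3(BJ)/def2-SVP raises the barrier, counted from the separated molecules, by 6.5 kcal/mol, both in electronic energy in the gas phase. For the next level, set against B3LYP-D3(BJ)/def2-SVP, M06-2X/def2-TZVP//B3LYP-D3(BJ)/def2-SVP raises the barrier, counted from the separated molecules, by 7.1 kcal/mol, both in electronic energy in the gas phase. For the remaining level, set against B3LYP-D3(BJ)/def2-SVP, ωB97M-V/def2-TZVP//B3LYP-D3(BJ)/def2-SVP raises the barrier, counted from the separated molecules, by 7.7 kcal/mol, both in electronic energy in the gas phase.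

What, then, are the barriers themselves? According to the calculation, with the saddle point and the minima on both sides kept as optimised at B3LYP-D3(BJ)/def2-SVP, the barrier in electronic energy above the separated molecules in the gas phase comes to 30.6 kcal/mol at B3LYP-D3(BJ)/def2-SVP, 37.0 kcal/mol at B3LYP/def2-SVP, 37.6 kcal/mol at M06-2X/def2-TZVP and 38.3 kcal/mol at ωB97M-V/def2-TZVP.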